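I start with what is drawn. The methyl member is `O=C1CC[N+:1](=[CH2:9])[N-:4]1.C[CH:8]=[CH2:6]>>C[C@@H:8]1[CH2:9][N:1]2CCC(=O)[N:4]2[CH2:6]1`. The dipole `[CH2:9]=[N+:1]1CCC(=O)[N-:4]1` carries a methylene end, C9, on the positively charged nitrogen N1. Its negatively charged nitrogen, N4, stands next to a ring carbonyl. The alkene partner `[CH2:6]=[CH:8]C` has its methyl group on C8, and C6 is the bare terminal carbon. The other member uses `[CH2:6]=[CH:8]C=O`, with a formyl group on C8. Nothing else is changed. Two bonds must form, C9-C8 and N4-C6. C9-N1 drops to a single bond, and C8-C6 drops to a single bond. The varied group therefore sits directly on an atom that gains a bond.

Before any number, I set down a forecaster's line of thought. The forecaster reasoned that the reaction would hang on how well the empty orbital of the alkene accepts electrons from the dipole. It reasoned that the formyl group would lower that orbital and polarise the double bond. It reasoned that the methyl group would raise that orbital. From the structures, the formyl member should have the lower barrier. The forecaster expected a gap of the size an activating carbonyl usually delivers against an alkyl alkene.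

Unless the sentence names something else, read every energy as electronic energy at ωB97M-V/def2-TZVP on geometries from B3LYP-D3(BJ)/def2-SVP in the gas phase and every barrier as measured from the separated molecules. The members are compared by their endo transition states, and the exo ones are left out. The blind forecast that the formyl member would have the lower barrier holds: the barrier in electronic energy above the separated molecules at ωB97M-V/def2-TZVP//B3LYP-D3(BJ)/def2-SVP in the gas phase for the methyl member, 12.6 kcal/mol, is higher than that for the formyl member, 2.6 kcal/mol. In the calculation, the barrier in electronic energy above the separated molecules at ωB97M-V/def2-TZVP//B3LYP-D3(BJ)/def2-SVP in the gas phase of the formyl member lies 10.0 kcal/mol below that of the methyl member. On the size of that gap, the blind forecast of 6.0 kcal/mol for the gap by which the formyl member would lie below the other, both barriers taken in electronic energy above the separated molecules at ωB97M-V/def2-TZVP//B3LYP-D3(BJ)/def2-SVP in the gas phase, came out 4.0 kcal/mol too small.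

Now I look inside each transition state. The charges are IAO charges and the bond orders are of Wiberg's kind, in the IAO basis, at B3LYP-D3(BJ)/def2-SVP. The transition state is early in both members.

The group stands on C8. The bond to ask about now is C9-C8. C9-C8 at the transition state of the methyl member, 2.15 Å, is shorter than that bond at the transition state of the formyl member, 2.45 Å. I take the other new bond next, N4-C6. N4-C6 at the transition state of the formyl member, 1.91 Å, is shorter than that bond at the transition state of the methyl member, 2.25 Å. Within the formyl member, N4-C6 is further along than C9-C8 at the transition state of the formyl member.

Now the charges, atom by atom, beginning at the carbon that carries the group. At C8, the charge on C8 at the transition state of the formyl member, -0.28 e, is more negative than that at the transition state of the methyl member, -0.16 e. At C6, the charge on C6 at the transition state of the formyl member, -0.17 e, is more positive than that at the transition state of the methyl member, -0.24 e. I move across to the dipole's two reacting atoms. At N4, the charge on N4 at the transition state of the formyl member, -0.24 e, is more positive than that at the transition state of the methyl member, -0.29 e. At C9, the charge on C9 at the transition state of the methyl member, -0.17 e, and that at the transition state of the formyl member, -0.16 e, are about the same.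

Where does each step end? On the products' side, the calculation finds that the reaction energy in electronic energy between the separate, relaxed molecules of the two sides at ωB97M-V/def2-TZVP//B3LYP-D3(BJ)/def2-SVP in the gas phase for the methyl member, -44.5 kcal/mol, is lower than that for the formyl member, -42.5 kcal/mol.

One question remains, and I put it plainly. Does the C9-C8 distance at the transition state go along with the barrier here?

In this pair the lower barrier in electronic energy above the separated molecules at ωB97M-V/def2-TZVP//B3LYP-D3(BJ)/def2-SVP in the gas phase goes with the longer C9-C8 distance at the transition state.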